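Question: how high is the barrier of this step at each of several levels of theory on one set of geometries, and how far does each level differ from the level at which those geometries were optimised?

In the drawing `c1csc([C:7]#[N+:8][O-:9])c1.CC/[CH:1]=[CH:3]/C=O>>CC[C@H:1]1[O:9][N:8]=[C:7](c2cccs2)[C@@H:3]1C=O`, C7 of the nitrile oxide carries the thiophene ring, N8 carries a formal positive charge and O9 a formal negative one. On the alkene, C1 carries an ethyl group and C3 an aldehyde group. Two bonds form, C7-C3 and O9-C1, while C3-C1 drops to a single bond and C7-N8 drops from a triple to a double bond.

As drawn, from left to right, this step is a 1,3-dipolar cycloaddition of a nitrile oxide to an alkene.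

At the saddle point the reacting atoms form a ring of five atoms, and the carbonyl group on C3 is s-trans. This saddle point and the minima on both sides were optimised at B3LYP-D3(BJ)/def2-SVP, and each further level is a single point on those geometries. What barrier does each level assign to this step, what reaction energy goes with it, and how far does each barrier lie from the value at the geometry's own level?

The level is B3LYP-D3(BJ)/def2-SVP in the gas phase, the energies are given in electronic energy and a barrier is counted from the separated molecules, unless something else is named. The geometry's own level assigns the step a barrier that comes to 5.6 kcal/mol above the separated molecules, in electronic energy at B3LYP-D3(BJ)/def2-SVP in the gas phase. The first single point, with the basis set changed, yields a barrier that comes to 3.3 kcal/mol above the separated molecules, in electronic energy at B3LYP-D3(BJ)/6-31G(d)//B3LYP-D3(BJ)/def2-SVP in the gas phase. Next stands a barrier that comes to 8.7 kcal/mol above the separated molecules, in electronic energy at PBE0-D3(BJ)/def2-TZVP//B3LYP-D3(BJ)/def2-SVP in the gas phase. The third single point yields a barrier that comes to 13.0 kcal/mol above the separated molecules, in electronic energy at ωB97X-D/def2-TZVP//B3LYP-D3(BJ)/def2-SVP in the gas phase.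

Now the reaction energies, in the same order of levels. The geometry's own level assigns the step a reaction energy that comes to -40.0 kcal/mol between the separate, relaxed molecules of the two sides, in electronic energy at B3LYP-D3(BJ)/def2-SVP in the gas phase. The first single point yields a reaction energy that comes to -43.9 kcal/mol between the separate, relaxed molecules of the two sides, in electronic energy at B3LYP-D3(BJ)/6-31G(d)//B3LYP-D3(BJ)/def2-SVP in the gas phase. Next stands a reaction energy that comes to -43.4 kcal/mol between the separate, relaxed molecules of the two sides, in electronic energy at PBE0-D3(BJ)/def2-TZVP//B3LYP-D3(BJ)/def2-SVP in the gas phase. The third single point yields a reaction energy that comes to -42.1 kcal/mol between the separate, relaxed molecules of the two sides, in electronic energy at ωB97X-D/def2-TZVP//B3LYP-D3(BJ)/def2-SVP in the gas phase.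

Now the differences between the barriers, again in that order. For the first single point, going from B3LYP-D3(BJ)/def2-SVP to B3LYP-D3(BJ)/6-31G(d)//B3LYP-D3(BJ)/def2-SVP, in electronic energy in the gas phase, lowers the barrier, counted from the separated molecules, by 2.3 kcal/mol. For the second, going from B3LYP-D3(BJ)/def2-SVP to PBE0-D3(BJ)/def2-TZVP//B3LYP-D3(BJ)/def2-SVP, in electronic energy in the gas phase, raises the barrier, counted from the separated molecules, by 3.1 kcal/mol. For the third, going from B3LYP-D3(BJ)/def2-SVP to ωB97X-D/def2-TZVP//B3LYP-D3(BJ)/def2-SVP, in electronic energy in the gas phase, raises the barrier, counted from the separated molecules, by 7.4 kcal/mol.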